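In `COC(=O)[C:2](C#N)=[N+:5]=[N-:1].OC[C:7]#[CH:3]>>COC(=O)[C@:2]1(C#N)[N:5]=[N:1][C:7](CO)=[CH:3]1` the bonds that have to be made are C2-C3 and N1-C7, and no bond between two reacting atoms has to be broken outright. The step drawn here, read from left to right, is a 1,3-dipolar cycloaddition of a diazo compound to an alkyne. The diazo carbon C2 of the first molecule carries a methyl ester group and a cyano group, and it is joined to a chain of two nitrogen atoms, N5 and N1. As drawn, N5 bears the formal positive charge and the terminal N1 bears the formal negative charge. The second molecule is propargyl alcohol: C3 is the terminal alkyne carbon and carries a hydrogen, and C7 is the internal alkyne carbon and carries the hydroxymethyl group. The two new bonds link the ends of the three-atom unit C2, N5, N1 to the two alkyne carbons: C2 to the terminal C3, and N1 to the substituted C7. In the same step, C2-N5 drops to a single bond and C3-C7 drops to a double bond. N5 and N1 are joined by a double bond in both drawn structures. At the saddle point the five reacting atoms stand in a ring, and the ester's carbonyl group is s-trans to the reacting C2-N5 double bond. The product holds a new five-membered ring of C2, N5, N1, C7 and C3 and carries no formal charges. In this ring C2 is a saturated carbon bearing the ester and cyano groups, C3 bears its hydrogen, and C7 bears the hydroxymethyl group. Counted from the separated molecules: electronic energies, gas phase, geometries from B3LYP-D3(BJ)/def2-SVP throughout. 22.3 kcal/mol at M06-2X/def2-TZVP, 20.3 kcal/mol at ωB97M-V/def2-TZVP: this step's barrier moves by -2.0 kcal/mol between the two. Its class, 226 steps computed alike, has a median of -1.9 kcal/mol for that change, with eight of ten from -2.4 kcal/mol to -1.4 kcal/mol: this step lies inside that span. Add the class's median to a barrier at M06-2X/def2-TZVP: in eight of ten or more of these steps the sum lay within 0.5 kcal/mol of the barrier at ωB97M-V/def2-TZVP; on a next step of the class allow for as much. Tried on this step: 20.4 kcal/mol expected, 20.3 kcal/mol found at ωB97M-V/def2-TZVP: off by 0.1 kcal/mol, inside the allowance.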